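`CC(C)[C:1]([C:7](C)=[O:4])=[C:8](C)[CH3:3]`

On C1 stand an isopropyl group and the carbonyl carbon C7, which bears a methyl group and the oxygen O4. C1 is doubly bonded to C8, and C8 bears two methyl groups, one of them the methyl carbon C3, which holds H3 among its three hydrogens. The step as drawn is `CC(C)[C:1]([C:7](C)=[O:4])=[C:8](C)[CH3:3]>>CC(C)/[C:1](=[C:7](\C)[OH:4])[C:8](C)=[CH2:3]`. The step drawn here, read from left to right, is a [1,5] sigmatropic shift of hydrogen from a methyl group, cis to the carbonyl group, to the oxygen of an enone or enal, giving a dienol. The reactant is `C[C:7](=[O:4])[C:1](=[C:8](C)[CH3:3])C(C)C`, and O4 bears no hydrogen in it. A chain of five atoms, C3, C8, C1, C7 and O4, links the carbon that gives up H3 to the oxygen that takes it. Along this chain the reactant has C3-C8 as a single bond, C8-C1 as a double bond, C1-C7 as a single bond and C7-O4 as a double bond. At the hydrogen, H3-C3 breaks and H3-O4 forms. In the same step, C3-C8 rises to a double bond and C1-C7 rises to a double bond, while C8-C1 drops to a single bond and C7-O4 drops to a single bond. The product `[CH2:3]=[C:8](C)/[C:1](=[C:7](/C)[OH:4])C(C)C` has a hydroxyl group on C7 and a terminal methylene group, C3, on C8. One level throughout, B3LYP-D3(BJ)/def2-SVP, geometries and harmonic frequencies included; 298.15 K, an ideal gas at 1 atm; in this class one molecule passes through the saddle point; each barrier is taken from the reactant at its lowest located minimum. A Gibbs free energy of activation adds to the electronic barrier the changes in zero-point energy, thermal enthalpy and, times minus the temperature, entropy. This step's barrier goes from 28.2 kcal/mol in electronic energy to 26.7 kcal/mol in free energy: by -1.5 kcal/mol. 225 of this class's steps give a median correction of -1.6 kcal/mol; their middle four fifths span -2.0 kcal/mol to -1.2 kcal/mol; the step told here lies inside that range. For a further step of the class: its electronic barrier less 1.6 kcal/mol, margin 0.4 kcal/mol: enough in at least four of five counted steps. For this step the median correction gives 26.6 kcal/mol, the computed barrier 26.7 kcal/mol: a gap of 0.1 kcal/mol, inside the margin.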